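`[H]/[N:3]=[C:9](/CC)O[CH:2](C)[CH2:4][NH2:6]`

We start with the ring of six reacting atoms at the saddle point of this step, C9, N3, H6, N6, C4 and C2, and we write the reaction beside it: `[H]/[N:3]=[C:9](/CC)O[CH:2](C)[CH2:4][NH2:6]>>CC[C:9]1([NH2:3])O[CH:2]1C.[NH:6]=[CH2:4]`. We read the left side of the board. C9 carries the ethyl group, a double bond to N3 and the oxygen. That oxygen is joined to C2, which bears a methyl group and C4, and C4 holds N6 with H6 on it. Now the right side. C9, C2 and the oxygen make up a three-membered ring, and C4 and N6 stand apart as a separate small molecule. Two bonds form and two break. C2-C9 forms and closes that ring, N3-H6 forms as well, C2-C4 breaks, N6-H6 breaks, C4-N6 rises to a double bond and C9-N3 drops to a single bond.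

We have the saddle point and the minima on both sides from an optimisation at B3LYP-D3(BJ)/def2-SVP; every other level here is a single point on those structures. How high is this saddle point? What does the step cost from end to end? And how far do those two numbers differ from one level to the next? The level is B3LYP-D3(BJ)/def2-SVP in the gas phase and the energies are given in electronic energy, unless something else is named; a barrier is counted from the minimum at the reactant end of the path. For the height, the calculation gives a 69.7 kcal/mol barrier in electronic energy above the minimum at the reactant end of the path at B3LYP-D3(BJ)/def2-SVP in the gas phase. For the step as a whole we write down a reaction energy of 32.6 kcal/mol in electronic energy between the minima at the two ends of the path at B3LYP-D3(BJ)/def2-SVP in the gas phase.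

Next on the board comes the same basis set with the dispersion term removed. There we find a 72.1 kcal/mol barrier in electronic energy above the minimum at the reactant end of the path at B3LYP/def2-SVP//B3LYP-D3(BJ)/def2-SVP in the gas phase. Beside it goes a reaction energy of 31.6 kcal/mol in electronic energy between the minima at the two ends of the path at B3LYP/def2-SVP//B3LYP-D3(BJ)/def2-SVP in the gas phase. At B3LYP-D3(BJ)/def2-SVP, in electronic energy, the D3(BJ) dispersion term lowers the barrier, counted from the minimum at the reactant end of the path, by 2.3 kcal/mol.

Then we swap the functional and the basis set at once. This level brings a 75.5 kcal/mol barrier in electronic energy above the minimum at the reactant end of the path at ωB97M-V/def2-TZVP//B3LYP-D3(BJ)/def2-SVP in the gas phase. For the two ends of the path we note a reaction energy of 31.3 kcal/mol in electronic energy between the minima at the two ends of the path at ωB97M-V/def2-TZVP//B3LYP-D3(BJ)/def2-SVP in the gas phase. Going from B3LYP-D3(BJ)/def2-SVP to ωB97M-V/def2-TZVP//B3LYP-D3(BJ)/def2-SVP, in electronic energy in the gas phase, raises the barrier, counted from the minimum at the reactant end of the path, by 5.8 kcal/mol.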